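`COC(=O)[N:3]=[N+:1]=[N-:6].c1cc(C[C:8]#[CH:9])co1>>COC(=O)[n:3]1[n:1][n:6][cH:9][c:8]1Cc1ccoc1`

`COC(=O)[N:3]=[N+:1]=[N-:6].FC(F)(F)C[C:8]#[CH:9]>>COC(=O)[n:3]1[n:1][n:6][cH:9][c:8]1CC(F)(F)F`

Read from left to right, both reactions drawn here are of one class: each is a 1,3-dipolar cycloaddition of an azide to an alkyne.

The 3-furyl member and the trifluoromethyl member start from the same azide, a chain of three nitrogens with a methoxycarbonyl group on N3, then the central N1 and the end nitrogen N6. Each member pairs this azide with a terminal alkyne. C9 is the end carbon and carries a hydrogen; C8 is the inner alkyne carbon and carries a methylene group. In both members two bonds form, N3-C8 and N6-C9, and no bond breaks as drawn. The C8-C9 triple bond of the alkyne ends up as a bond of the new ring. The nitrogen with the ester goes onto the alkyne carbon with the methylene, and the bare end nitrogen goes onto the carbon with the hydrogen.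

The one change lies on that methylene. In the 3-furyl member it carries a furan ring, five-membered with four carbons and one oxygen, joined through a ring carbon that has no bond to the oxygen. In the trifluoromethyl member it carries a carbon with three fluorines. Either way, the methylene carbon stands between the changed group and C8.

Each product is a triazole, a five-membered ring of three nitrogens and two carbons. The methoxycarbonyl group stands on one ring nitrogen, the neighbouring ring carbon carries the methylene with its group, and the other ring carbon keeps its hydrogen.

Both members' barriers are counted from the separated molecules; the level B3LYP-D3(BJ)/def2-SVP and the gas phase apply to every barrier here; no structure is optimised anew for the other kind of energy: geometries and harmonic frequencies are those of B3LYP-D3(BJ)/def2-SVP; two barriers that lie 1.0 kcal/mol or less apart count as too close to call; for the free energies every molecule counts as an ideal gas at 1 atm and 298.15 K; two freely moving molecules have become one body at the saddle point, which trades translation and rotation for vibration, and the free energy counts this trade where the electronic energy does not.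

In electronic energy the barrier is 10.8 kcal/mol for the 3-furyl member and 12.7 kcal/mol for the trifluoromethyl member; the gap is 1.9 kcal/mol, and the lower barrier is the 3-furyl member's.

The 3-furyl member comes to a barrier of 24.1 kcal/mol in free energy, the trifluoromethyl member to one of 25.4 kcal/mol: the two lie 1.3 kcal/mol apart, and the 3-furyl member has the lower barrier.

The 3-furyl member's barrier moves by +13.3 kcal/mol from electronic energy to free energy, the trifluoromethyl member's by +12.7 kcal/mol; the trifluoromethyl member's barrier less the 3-furyl member's makes a gap of +1.9 kcal/mol before the change and of +1.3 kcal/mol after, a move of 0.6 kcal/mol.

Among 420 counted pairs that 327 reactions of the class form, a single barrier moves by a median of 12.5 kcal/mol, the gap of a pair by a median of 0.5 kcal/mol, signs left aside; eight of ten gaps stay within 1.0 kcal/mol; 226 of the pairs have a gap that is called in electronic energy: in free energy the order is kept in 165 of these, turned round in 3 and too close to call in 58; this pair is one of those counted.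

Should a further pair of this class come up, the gap in free energy is usually found within 1.0 kcal/mol of the gap in electronic energy; the barriers themselves move at least twice as far: 12.5 kcal/mol in the median against 0.5 kcal/mol; these numbers are on the change of the kind of energy alone, not on how true the harmonic treatment is.

For this pair the gap's move is 0.6 kcal/mol: within the 1.0 kcal/mol that covers eight cases of ten; and the order stands: the lower barrier is the 3-furyl member's in electronic energy and in free energy.

How often such an estimate holds was counted on some computed cases of the class; for further cases it may hold less often.

With the geometries unchanged, a better level, ωB97M-V/def2-TZVP, gives electronic barriers of 18.5 kcal/mol for the 3-furyl member and 20.3 kcal/mol for the trifluoromethyl member.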